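The open-chain partner `CC(=O)OC[C:3](=[O:1])[CH:8]=[C:7]=[O:4]` places three reacting carbons in a row: C3 is a ketone carbon bearing O1 and an acetoxymethyl group, C8 carries one hydrogen, and C7 is the central carbon of a ketene unit, with O4 at its end. The other partner, `C1C[C:6](=[O:10])C1`, is cyclobutanone: its reacting atoms are the carbonyl carbon C6 and the oxygen O10, and two ring methylene groups flank C6. The acetate end of the acetoxymethyl group takes part in none of the bond changes as drawn.

The whole reaction reads `CC(=O)OC[C:3](=[O:1])[CH:8]=[C:7]=[O:4].C1C[C:6](=[O:10])C1>>CC(=O)OC[C:3]1=[CH:8][C:7](=[O:4])[O:10][C:6]2(CCC2)[O:1]1`. Laying the two partners head to tail shows what has to happen. The ketone oxygen O1 meets the carbonyl carbon C6, so O1-C6 forms. The carbonyl oxygen O10 meets the ketene carbon C7, so C7-O10 forms. These are the two new bonds, and no bond breaks outright in the drawing. The remaining changes run around the same closing ring: C3-C8 rises to a double bond, while O1-C3, C8-C7 and C6-O10 each drop to a single bond.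

In the product, the ring runs through O1, C3, C8, C7, O10 and C6. C7 ends as a carbonyl carbon holding O4 and the ring oxygen O10, and C6 holds both ring oxygens. As drawn, the new ring has six members and shares one carbon with the four-membered ring of the former ketone. The acetoxymethyl group stays on its ring carbon. What remains to ask is how high the saddle point of this step stands.

No structure was relaxed in a solvent: each number there rests on single points at the gas-phase geometries and is set against the gas phase; energies are electronic, at B3LYP-D3(BJ)/def2-SVP, the barrier counted from the complex of the two partners; 0.5 kcal/mol or less counts as about the same. The calculation finds a barrier of 6.4 kcal/mol in the gas phase for this step. With the conductor-like model, acetonitrile raises the barrier by 0.9 kcal/mol; toluene raises it by 0.5 kcal/mol: the second counts as about the same as in the gas phase. With SMD, acetonitrile raises the barrier by 0.5 kcal/mol; toluene raises it by 0.1 kcal/mol: both count as about the same as in the gas phase. For each solvent the two continuum models, the conductor-like one and SMD, give barriers within 0.5 kcal/mol of each other. Charges are IAO charges. The labelled atoms are O1 and C3 of the ketone, C8, C7 and O4 of the ketene unit, and C6 and O10 of cyclobutanone; at them O1-C6 and C7-O10 form, C3-C8 rises to a double bond, and O1-C3, C8-C7 and C6-O10 drop to single bonds. Signs aside, the labelled atoms bear about as much charge at the transition state as at the reactant end of the path. In every 100 steps computed alike whose labelled atoms bear about as much charge, signs aside, at the transition state, acetonitrile in the conductor-like model lowers the barrier in 47, raises it in 18 and leaves it about the same in 35: this step belongs to the 18 with the higher barrier; in SMD acetonitrile leaves this step's barrier about the same.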